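Start with the groups on and next to the reacting atoms, and you have them all in the reaction as drawn: `[CH3:4][OH:9].c1ccc(/[CH:6]=[N:8]/c2ncco2)cc1>>[CH2:4]=[O:9].c1ccc([CH2:6][NH:8]c2ncco2)cc1`. The step drawn here, read from left to right, is an uncatalysed transfer of two hydrogens from an alcohol to an imine. What does the alcohol bring? It is methanol: C4 carries three hydrogens and O9, and O9 carries H9 beside its bond to C4. One of the three hydrogens on C4 is named H4, and you will want to keep your eye on it. And the imine? C6 carries a phenyl ring and one hydrogen, and it is joined by a double bond to N8. N8 has no hydrogen as drawn; its other bond goes to a ring carbon of an oxazole. That ring carbon stands between the ring nitrogen and the ring oxygen. The oxazole has five ring atoms, the phenyl ring six. Which bonds must change? Trace the two named hydrogens. Where does H4 go? It passes from carbon to carbon: H4-C4 breaks and H4-C6 forms. And H9? It passes from oxygen to nitrogen: O9-H9 breaks and H9-N8 forms. C4-O9 rises to a double bond, which leaves C4 with two hydrogens in formaldehyde, `[CH2:4]=[O:9]`. C6-N8 drops to a single bond. In the new amine, `c1ccc([CH2:6][NH:8]c2ncco2)cc1`, C6 now bears two hydrogens beside the phenyl ring, and N8 bears the former H9 beside C6 and the oxazole ring. On geometries from B3LYP-D3(BJ)/def2-SVP throughout: electronic energies in the gas phase, with barriers from the separated molecules. This step's barrier is 31.3 kcal/mol at M06-2X/def2-TZVP and 30.7 kcal/mol at ωB97M-V/def2-TZVP: it moves by -0.6 kcal/mol. Of its class 31 steps are computed alike: for them that move has a median of -0.2 kcal/mol, and eight of ten lie between -0.7 kcal/mol and +0.4 kcal/mol: this step lies inside that span. A small median move, -0.2 kcal/mol: on a next step of this class computed alike allow for 0.6 kcal/mol around the barrier at M06-2X/def2-TZVP with the median added: so near the sum came to the barrier at ωB97M-V/def2-TZVP in eight of ten or more of these steps. This step's own sum, 31.1 kcal/mol, misses its barrier at ωB97M-V/def2-TZVP by 0.4 kcal/mol: within the allowance.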